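Here are two reactions as drawn, `CC(O[N:11]=[O:12])C(C)[OH:4]>>CC1O[N:11]([OH:12])[O:4]C1C` and `N[C:2](N)=[C:9](N)C[C:8](=O)[OH:6]>>N[C:2](N)([OH:6])[C:9]1(N)C[C:8]1=O`; I call them the first reaction and the second reaction, as the drawings stand.

Start with the first reaction and look at what goes in. You have a chain of four carbon atoms. The two end carbons are methyl groups, and each of the two inner carbons carries an oxygen. One of these oxygens is O4, which holds the hydrogen H4: a plain hydroxyl group. The other oxygen is the link to a nitrite ester group, in which the nitrogen N11 is doubly bonded to the terminal oxygen O12. The molecule is an alcohol and a nitrite ester on neighbouring carbons.

What changes in it? Everything happens among O4, H4, N11 and O12. The hydroxyl oxygen attaches to the nitrogen: O4-N11 forms. The hydrogen leaves its oxygen: O4-H4 breaks. It ends on the oxygen at the tip of the nitrite group: O12-H4 forms. N11-O12, drawn double in the starting molecule, drops to a single bond. Two bonds form and one breaks. At the saddle point the reacting atoms O4, N11, O12 and H4 form a ring of four atoms.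

Now read the product. The new bond from oxygen to nitrogen closes a ring of five members: two carbons, two oxygens, and the nitrogen between the oxygens. Each ring carbon keeps its methyl group. The nitrogen has three single bonds, all of them to oxygen, and the oxygen outside the ring bears the hydrogen. A hydroxyl group on carbon has gone and a hydroxyl group on nitrogen has come. One open-chain molecule has become one cyclic molecule.

All barriers here stand at ωB97M-V/def2-TZVP on geometries from B3LYP-D3(BJ)/def2-SVP in the gas phase; each barrier is counted from the minimum at the reactant end of the path. A frequency calculation at B3LYP-D3(BJ)/def2-SVP gives the zero-point and thermal terms; the temperature is 298.15 K. From electronic energy to free energy, the first reaction's barrier in kcal/mol reads 66.2 (electronic energy), 63.4 (zero-point energy added), 62.4 (enthalpy), 65.1 (free energy, harmonic, 1 atm), 64.6 (free energy, low modes after Grimme, 1 M).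

Turn to the second reaction. What goes in is a carboxylic acid. Its carboxyl carbon is C8, and the oxygen of its hydroxyl group is O6. A methylene group joins C8 to C9, a carbon that bears one amino group and is doubly bonded to C2. C2 in turn bears two amino groups. You have three amino groups around a carbon-carbon double bond, with an acid group one carbon away.

Here the hydroxyl group travels whole, and O6 is drawn with its hydrogen on both sides of the arrow. C8-O6 breaks, and the oxygen attaches to the carbon with the two amino groups: C2-O6 forms. The carboxyl carbon turns to the alkene carbon next to the methylene group: C8-C9 forms. C2-C9 drops to a single bond. Again two bonds form and one breaks. At the saddle point the reacting atoms C2, C9, C8 and O6 form a ring of four atoms.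

The product holds a ring of three carbons: the former carboxyl carbon, the methylene carbon and the carbon with the single amino group. The former carboxyl carbon keeps its doubly bonded oxygen, so the ring is a ketone. Outside the ring hangs a carbon with two amino groups and the hydroxyl group that has arrived.

For the second reaction, in kcal/mol: 68.1 in electronic energy, 65.9 with zero-point energy, 65.6 as an enthalpy, 67.5 as a free energy (harmonic, 1 atm), 66.8 as a free energy (low modes after Grimme, 1 M). From 1 atm to 1 M neither free-energy barrier moves: in each reaction one species becomes one saddle point. The low modes' treatment after Grimme moves the first reaction's barrier by -0.5 and the second's by -0.7 kcal/mol in the last step, apart from the standard state.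

Look at the two drawings side by side. In each, a chain closes to a ring, a double bond becomes single, and a hydroxyl group stands at the end on an atom that had none. In each, four reacting atoms close the ring at the saddle point. The drawn products differ: five ring members with nitrogen and oxygen among them in one, three carbons in the other. The travelling piece differs too: a lone hydrogen in the nitrite, an oxygen with its hydrogen attached in the acid. Reading the lists of changing bonds, one or more of the bonds that form or break in the first reaction end at a hydrogen atom, in the second reaction none does; both start from one molecule and end as one.

Place the ring closure of the nitrite beside the ring closure of the acid: counted as the first reaction's barrier less the second's, the gap is -1.9 kcal/mol in electronic energy and -2.2 kcal/mol in free energy (low modes after Grimme, 1 M): it has moved by no more than 1.0 kcal/mol. Among the hydrogen shifts from oxygen to oxygen, the first reaction's zero-point step, -2.8 kcal/mol, lies between the first and the last tenth of the 445 reactions from one molecule, where a hydrogen goes from oxygen to oxygen: median -3.3, first and last tenth -4.4 and -1.8 kcal/mol. For the hydroxyl migration of the acid, -2.2 kcal/mol is the second reaction's zero-point step; the 2,894 reactions from one molecule with no hydrogen among the atoms whose bonds form or break, whose changing bonds close a ring of four, have a median of -1.9, with the first tenth at -3.3 and the last at -0.8 kcal/mol: it lies between the two tenths. With nitrite and acid next to each other again, zero-point energy shifts the first reaction's barrier by -2.8 and the second reaction's by -2.2 kcal/mol; 0.6 kcal/mol lies between the two steps, and the lower one is the first reaction's. Count the bonds to hydrogen off the two starting molecules: the first reaction has nine modes above 2,500 cm-1 in the reactant and eight at the saddle point; the second has nine and nine; in both the first count equals the number of bonds to hydrogen atoms. Sorted into hydrogen stretches and everything else, the modes above 2,500 cm-1 move the first reaction's barrier by -5.5 and the second's by +0.6 kcal/mol: the first reaction's part is the lower by 6.1 kcal/mol; all other modes together move the first's by +2.7 and the second's by -2.8 kcal/mol. Lastly, with a hydrogen shift on one side and a shift of heavy atoms on the other, the zero-point step is the lower where a hydrogen is among the atoms whose bonds form or break, as in 79 of 100 pairs of this kind. The modes above 2,500 cm-1 are the stretches of the bonds to hydrogen; in the first reaction the hydrogen whose bond breaks has no such stretch at the saddle point, and that stretch's zero-point energy comes off the barrier.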